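How far along its path does the saddle point of this step lie, and where does that stand among the steps of its class?

Good question, and we will take it slowly, beginning at the reactant end of the path, before any bond has started to change. Take the reaction as drawn, with labels on the reacting atoms: `COC(=O)[C@@H]1[C@@H](N(C)C)[C@H:2]2[CH:4]=[CH:1][C@@H:9]1[N:7]=[N:8]2>>COC(=O)[C@@H]1[C@@H](N(C)C)[CH:2]=[CH:4][CH:1]=[CH:9]1.[N:7]#[N:8]`.

The step drawn here, read from left to right, is a retro-Diels-Alder loss of dinitrogen from the bicyclic adduct of an azine and an alkene.

Read the left side atom by atom. C2 and C9 are the two bridgehead carbons, and three bridges of two atoms each join them. One bridge is C4 and C1, drawn as a carbon-carbon double bond, with C4 bonded to C2 and C1 bonded to C9. The second bridge is N7 and N8, drawn as a nitrogen-nitrogen double bond, with N7 bonded to C9 and N8 bonded to C2. The third bridge is a saturated pair of carbons, each bearing one substituent. The carbon bonded to C9 carries the methyl ester group, and the carbon bonded to C2 carries the dimethylamino group. So neither group stands on a reacting atom: the ester group is attached right next to C9, and the dimethylamino group right next to C2. C2, C9, C4 and C1 each bear one hydrogen, and N7 and N8 carry no substituent at all.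

Now read across to the right side. Two bonds break: C9-N7 and N8-C2. These are the two carbon-nitrogen bonds that tie N7 and N8 to the bicycle. N7 and N8 leave as dinitrogen, `[N:7]#[N:8]`, and N7-N8 rises to a triple bond. What stays behind is `COC(=O)[C@H]1[CH:9]=[CH:1][CH:4]=[CH:2][C@@H]1N(C)C`, a six-membered carbon ring with two double bonds. In that ring C2-C4 rises to a double bond, C9-C1 rises to a double bond, and C4-C1 drops to a single bond. The two carbons that carry the ester group and the dimethylamino group keep those groups, and they now stand beside the two double bonds of the ring, the ester carbon bonded to C9 and the amine carbon bonded to C2.

Energies are electronic, at B3LYP-D3(BJ)/def2-SVP in the gas phase, counted from the minimum at the reactant end of the path; how far a bond has come means the share made of its change in Wiberg bond order between the path's two ends.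

This step's barrier is 5.7 kcal/mol and its reaction energy -39.0 kcal/mol.

The saddle point in numbers: C9-N7 1.83 Å (bond order 0.59) and N8-C2 1.80 Å (bond order 0.61).

At the saddle point the two breaking bonds have come 35% of their way on the mean; its class, 376 steps computed alike, has a median of 39%, with eight of ten from 36% to 42%: this step lies at the lower edge of that span, within a point of its end.

Up to a reaction energy of -35.3 kcal/mol, their median, these steps make up the more downhill half, with saddle points at a median of 38%; the other half at 39%: within a point of each other: in this class the two halves do not part; this step is of the more downhill half.

Over 167 classes computed alike the classes' saddle points lie at a median of 26% in the most downhill third of the classes, by their median reaction energies (-107.9 kcal/mol to -35.0 kcal/mol), of 39% in the middle third and of 51% in the third at the uphill end (-7.8 kcal/mol to +38.4 kcal/mol); this step's class, at -35.3 kcal/mol, stands in the first third; for related steps textbooks know this direction, the more downhill the earlier the saddle point, as the Hammond postulate.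

On a next step of this step's class allow for 3 points to either side of the class's median: eight of ten or more of its steps lie within that.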